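Which bonds change in the step below, how high is its barrier, and what margin belongs on a further step of its class? Boron carries two fluorines and an allyl group, and nitrogen carries an isobutyl group and a methylene end, in `CC(C)C[N+:7]([B-:6](F)(F)[CH2:9][CH:3]=[CH2:1])=[CH2:4]>>CC(C)C[N:7]([B:6](F)F)[CH2:4][CH2:1][CH:3]=[CH2:9]`. The step drawn here, read from left to right, is a transfer of the allyl group from boron to the imine carbon within the adduct of an allylborane with an imine, over a ring of six, giving an aminoborane. The reactant `[CH2:1]=[CH:3][CH2:9][B-:6](F)(F)[N+:7](=[CH2:4])CC(C)C` is a neutral molecule with a formal negative charge on B6 and a formal positive charge on N7, and these two atoms are joined to each other. N7 is also double-bonded to C4, a terminal carbon bearing two hydrogens. The allyl group is joined to boron through its methylene carbon C9. C9 is bonded to C3, which bears one hydrogen, and C3 is double-bonded to the terminal carbon C1. C1-C4 forms, and C9-B6 breaks in the same step. C3-C9 rises to a double bond, C1-C3 drops to a single bond, and N7-C4 drops to a single bond. At the saddle point the reacting atoms form a ring of six atoms, arranged as a boat. The product `[CH2:9]=[CH:3][CH2:1][CH2:4][N:7](CC(C)C)[B:6](F)F` has a butenyl chain on nitrogen, and boron bears the two fluorines and N7, with no formal charge on either atom. Both barriers start from the reactant at its lowest located minimum; B3LYP-D3(BJ)/def2-SVP is the level of geometries, harmonic frequencies and energies alike; the gas is ideal, 1 atm, 298.15 K; in this class one molecule passes through the saddle point. A free energy of activation holds more than the electronic barrier: the changes in zero-point energy and thermal enthalpy, and the entropy change times minus the temperature. This step's barrier: 11.1 kcal/mol in electronic energy, 12.9 kcal/mol in free energy; the correction is +1.8 kcal/mol. The median of the corrections over 192 counted steps of this class is +1.6 kcal/mol; between +1.0 kcal/mol and +2.4 kcal/mol lie four of five; the step told here lies inside that range. The class's lesson for a further step: electronic barrier plus 1.6 kcal/mol for the barrier in free energy; a margin of 0.8 kcal/mol covered at least four in five counted steps. Here: 11.1 kcal/mol plus 1.6 kcal/mol makes 12.7 kcal/mol, against 12.9 kcal/mol computed: 0.2 kcal/mol apart, inside the margin.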